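Notes to self, on this step: `Fc1ccc([C:8]2=[C:6](C(F)(F)F)[CH2:1][C:3](=[O:9])[CH2:7]2)cc1>>[O+:9]#[C-:3].Fc1ccc([C:8](=[CH2:7])[C:6](C(F)(F)F)=[CH2:1])cc1`. Two bonds have to break, C7-C3 and C1-C3, and as drawn none forms. Both of them hang on the carbonyl carbon C3. The ring on the left has five atoms, C8, C6, C1, C3 and C7, with the fluorophenyl ring on C8 and the trifluoromethyl group on C6. With C3 and O9 gone as carbon monoxide, C7, C8, C6 and C1 remain as the four-carbon chain of the diene. Redrawing the bonds: C8-C6 drops to a single bond. C7-C8 rises to a double bond. C6-C1 rises to a double bond. C3-O9 is drawn double on the left and triple on the right. As drawn, from left to right, this step is a cheletropic loss of carbon monoxide from a cyclic ketone to a diene.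

What I want from these notes is a feel for one saddle point at several levels. How high is it at the level that found the geometry? What do the other levels give for the same structures? And how far does each one lie from the geometry's own number?

The saddle point and the minima on both sides were optimised at B3LYP-D3(BJ)/def2-SVP, with the frequencies at that level as well; every other level here is a single point on those structures. Unless something else is named, an energy here is an electronic energy at B3LYP-D3(BJ)/def2-SVP in the gas phase, and a barrier is counted from the reactant at its lowest located minimum. For the geometry's own level, the climb from the ketone to the saddle point comes out as a barrier of 55.6 kcal/mol in electronic energy above the reactant at its lowest located minimum at B3LYP-D3(BJ)/def2-SVP in the gas phase. The first single point gives a barrier of 56.3 kcal/mol in electronic energy above the reactant at its lowest located minimum at M06-2X/6-31G(d)//B3LYP-D3(BJ)/def2-SVP in the gas phase. Next in my list comes a barrier of 59.0 kcal/mol in electronic energy above the reactant at its lowest located minimum at PBE0-D3(BJ)/def2-TZVP//B3LYP-D3(BJ)/def2-SVP in the gas phase. The list closes with a barrier of 59.8 kcal/mol in electronic energy above the reactant at its lowest located minimum at ωB97X-D/6-311+G(d,p)//B3LYP-D3(BJ)/def2-SVP in the gas phase.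

Now the energy of the two sides, carbon monoxide and the diene set against the ring ketone. The geometry's own level gives a reaction energy in electronic energy between the separate, relaxed molecules of the two sides at B3LYP-D3(BJ)/def2-SVP in the gas phase that comes to 32.4 kcal/mol. The first single point gives a reaction energy in electronic energy between the separate, relaxed molecules of the two sides at M06-2X/6-31G(d)//B3LYP-D3(BJ)/def2-SVP in the gas phase that comes to 29.7 kcal/mol. Next comes a reaction energy in electronic energy between the separate, relaxed molecules of the two sides at PBE0-D3(BJ)/def2-TZVP//B3LYP-D3(BJ)/def2-SVP in the gas phase that comes to 36.5 kcal/mol. The last entry is a reaction energy in electronic energy between the separate, relaxed molecules of the two sides at ωB97X-D/6-311+G(d,p)//B3LYP-D3(BJ)/def2-SVP in the gas phase that comes to 30.2 kcal/mol.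

Last come the shifts of the barrier, taken against the geometry's own level and in the same order as before. I keep these apart from the barriers, to have each one in a single place. In electronic energy in the gas phase, the change from B3LYP-D3(BJ)/def2-SVP to M06-2X/6-31G(d)//B3LYP-D3(BJ)/def2-SVP moves the barrier, counted from the reactant at its lowest located minimum, by 0.7 kcal/mol, which counts as about the same. For the second single point, in electronic energy in the gas phase, the change from B3LYP-D3(BJ)/def2-SVP to PBE0-D3(BJ)/def2-TZVP//B3LYP-D3(BJ)/def2-SVP raises the barrier, counted from the reactant at its lowest located minimum, by 3.4 kcal/mol. And for the third, in electronic energy in the gas phase, the change from B3LYP-D3(BJ)/def2-SVP to ωB97X-D/6-311+G(d,p)//B3LYP-D3(BJ)/def2-SVP raises the barrier, counted from the reactant at its lowest located minimum, by 4.2 kcal/mol.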